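The task is to follow the reaction `Clc1cc[n:4]cc1.C[CH2:6][S+:9](C)C>>C[CH2:6][n+:4]1ccc(Cl)cc1.C[S:9]C` along its path from the reactant end to the product end, and to state where the transition state lies and how high the barrier is.

The step drawn here, read from left to right, is a bimolecular transfer of an alkyl group from an onium salt to an azine. The azine `Clc1cc[n:4]cc1` is a six-membered ring of five carbons and one nitrogen, with a chlorine atom on the carbon across the ring from the nitrogen. At the reactant end N4 is that ring nitrogen. It carries no formal charge and has no bond to C6. The onium partner `C[CH2:6][S+:9](C)C` has its positive formal charge on S9, which holds two methyl groups and an ethyl group. C6 is the methylene carbon of that ethyl group, and it is joined to S9.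

On the right of the equation, C6 is joined to N4, and N4 carries the positive charge in `C[CH2:6][n+:4]1ccc(Cl)cc1`. S9 belongs to the neutral sulfide `C[S:9]C` and keeps its two methyl groups. So N4-C6 forms and C6-S9 breaks: one bond forms and one bond breaks. The carbon-chlorine bond is the same on both sides, and the total formal charge is one plus on both sides, with its site moved from S9 to N4.

The answer has to give two things, then: a place on the path and a height. Along the path the bonds change in one stage. Unless something else is named, an energy here is an electronic energy at B3LYP-D3(BJ)/ma-def2-SVP (with p functions on hydrogen) in a conductor-like polarizable continuum model of acetonitrile, and a barrier is counted from the complex of the two partners; the geometries were optimised in that medium too. By bond order is meant the Wiberg bond order in the IAO basis.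

Take the three atoms N4, C6 and S9: at 5% of the stretch of the path in which the bonds change the electronic energy at B3LYP-D3(BJ)/ma-def2-SVP (with p functions on hydrogen) in a conductor-like polarizable continuum model of acetonitrile is 11.3 kcal/mol above the complex of the two partners, with N4-C6 at 2.53 Å (bond order 0.05), C6-S9 at 1.96 Å (0.88).

Where does the transition state lie? The transition state lies at 47% of the stretch of the path in which the bonds change. Judged by how far the bond changes have come, the transition state is central.

How high is the barrier? The climb comes out as a barrier of 23.5 kcal/mol in electronic energy above the complex of the two partners at B3LYP-D3(BJ)/ma-def2-SVP (with p functions on hydrogen) in a conductor-like polarizable continuum model of acetonitrile. Beside it stands a barrier of 29.0 kcal/mol in electronic energy above the complex of the two partners at ωB97M-V/def2-TZVP//B3LYP-D3(BJ)/ma-def2-SVP (with p functions on hydrogen) in a conductor-like polarizable continuum model of acetonitrile.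

The ring atom N4 and the sulfur atom S9 remain the atoms to read, each through its bond to C6. Back to N4-C6 and C6-S9: at 73% of the stretch of the path in which the bonds change the electronic energy at B3LYP-D3(BJ)/ma-def2-SVP (with p functions on hydrogen) in a conductor-like polarizable continuum model of acetonitrile is 16.3 kcal/mol above the complex of the two partners, with N4-C6 at 1.87 Å (bond order 0.65), C6-S9 at 2.66 Å (0.15).

At 73% of that stretch the path is not yet at its end: the energy there lies 26.2 kcal/mol above the minimum at the product end of the path. The calculation gives a reaction energy in electronic energy between the minima at the two ends of the path at B3LYP-D3(BJ)/ma-def2-SVP (with p functions on hydrogen) in a conductor-like polarizable continuum model of acetonitrile that comes to -9.9 kcal/mol.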